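A: Take the four-membered ring of `O=C[C@@H]1[NH:2]C[C@@H:6]1O` as it is drawn. N2 is a secondary amine in the ring, bonded to a methylene group on one side and to the carbon that bears the aldehyde group on the other. C6 is the ring carbon opposite N2; it carries the hydroxyl group and H6, and its ring neighbours are that same methylene group and that same aldehyde-bearing carbon.

B: And the product?

A: `O=C[C@@H]1[NH2+:2]C[C-:6]1O`. The hydrogen has crossed the ring. C6-H6 breaks and N2-H6 forms, nothing else in the drawing changes. N2 ends with a formal positive charge and two hydrogens, C6 with a formal negative charge and the hydroxyl group still attached.

B: N2 and C6 are not bonded to each other. What does the saddle point look like?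

A: The reacting atoms form a ring of four atoms there.

B: Where were the geometries found?

A: The saddle point and the minima on both sides were optimised at B3LYP-D3(BJ)/def2-SVP in the gas phase. The other levels are single points on those geometries.

B: Then two things are open. How high is the barrier for this hydrogen transfer? And how much does the number move when the level changes?

A: A convention before any energy: what follows is electronic energy at B3LYP-D3(BJ)/def2-SVP in the gas phase wherever nothing else is named, with each barrier counted from the minimum at the reactant end of the path.

B: Go on, the barriers.

A: For this hydrogen transfer, on the geometries optimised at B3LYP-D3(BJ)/def2-SVP, the saddle point's and those of the minima on both sides, the barrier in electronic energy above the minimum at the reactant end of the path in the gas phase comes to 78.3 kcal/mol at B3LYP/def2-SVP, 78.9 kcal/mol at M06-2X/def2-TZVP, 79.1 kcal/mol at ωB97M-V/def2-TZVP and 78.2 kcal/mol at B3LYP-D3(BJ)/def2-SVP.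

B: And the energy of the charge-separated product?

A: At the geometry's own level the calculation gives a reaction energy of 63.5 kcal/mol in electronic energy between the minima at the two ends of the path at B3LYP-D3(BJ)/def2-SVP in the gas phase. For the same functional taken alone it gives a reaction energy of 64.1 kcal/mol in electronic energy between the minima at the two ends of the path at B3LYP/def2-SVP//B3LYP-D3(BJ)/def2-SVP in the gas phase. The next functional yields a reaction energy of 63.4 kcal/mol in electronic energy between the minima at the two ends of the path at M06-2X/def2-TZVP//B3LYP-D3(BJ)/def2-SVP in the gas phase. The remaining one yields a reaction energy of 63.9 kcal/mol in electronic energy between the minima at the two ends of the path at ωB97M-V/def2-TZVP//B3LYP-D3(BJ)/def2-SVP in the gas phase.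

B: Now the shifts of the barrier against the geometry's own level, in the same order. What does the dispersion term do?

A: As the calculation has it, at B3LYP-D3(BJ)/def2-SVP, in electronic energy, the D3(BJ) dispersion term moves the barrier, counted from the minimum at the reactant end of the path, by 0.2 kcal/mol, which counts as about the same.

B: And the two other functionals with their own basis set?

A: For the one, going from B3LYP-D3(BJ)/def2-SVP to M06-2X/def2-TZVP//B3LYP-D3(BJ)/def2-SVP, in electronic energy in the gas phase, moves the barrier, counted from the minimum at the reactant end of the path, by 0.8 kcal/mol, which counts as about the same.

B: And the other?

A: There, going from B3LYP-D3(BJ)/def2-SVP to ωB97M-V/def2-TZVP//B3LYP-D3(BJ)/def2-SVP, in electronic energy in the gas phase, moves the barrier, counted from the minimum at the reactant end of the path, by 0.9 kcal/mol, which counts as about the same.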